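Five atoms make up the ring in which the bonds change, and the reaction as drawn names them: `CC(C)/[CH:6]=[S+:5]/[O-:7].CO/[CH:4]=[CH:1]\C>>CO[C@@H:4]1[O:7][S:5][C@H:6](C(C)C)[C@@H:1]1C`. C6, S5 and O7 belong to `CC(C)/[CH:6]=[S+:5]/[O-:7]`; C1 and C4 belong to `C/[CH:1]=[CH:4]\OC`. Two new bonds close the ring, C6-C1 and O7-C4. In the same step C1-C4 drops to a single bond, and C6-S5 drops to a single bond. The step drawn here, read from left to right, is a 1,3-dipolar cycloaddition of a sulfine (a thiocarbonyl oxide) to an alkene. This sulfine has two forms, and this step starts from the one with the larger group on carbon across from the oxygen; its barrier and reaction energy count from that form alone.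

A sceptic stops at the word barrier. The saddle point is one structure, yet what exactly has to be known before a height can be quoted for it? Which kind of energy is meant, and from which zero is it measured? Any figure needs its convention stated first: unless something else is named, barriers are counted from the separated molecules and given in electronic energy, in the gas phase, at ωB97M-V/def2-TZVP//B3LYP-D3(BJ)/def2-SVP. On that footing the step starts from a barrier of 14.7 kcal/mol in electronic energy above the separated molecules at ωB97M-V/def2-TZVP//B3LYP-D3(BJ)/def2-SVP in the gas phase.

What does that figure leave out? Adding the zero-point energy, the calculation arrives at a barrier of 16.8 kcal/mol in electronic energy with zero-point energy above the separated molecules at ωB97M-V/def2-TZVP//B3LYP-D3(BJ)/def2-SVP in the gas phase. What about the thermal terms? The enthalpy of activation is the heat content of the saddle point minus the heat content of the starting molecules, taken at constant pressure. For this step the count comes to a barrier of 15.9 kcal/mol in enthalpy above the separated molecules at ωB97M-V/def2-TZVP//B3LYP-D3(BJ)/def2-SVP in the gas phase.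

What does free energy say? With harmonic modes the step has a barrier of 31.1 kcal/mol in free energy (harmonic, 1 atm) above the separated molecules at ωB97M-V/def2-TZVP//B3LYP-D3(BJ)/def2-SVP in the gas phase. Does the treatment of the low modes alter that? The treatment after Grimme gives a barrier of 31.2 kcal/mol in free energy (low modes after Grimme, 1 atm) above the separated molecules at ωB97M-V/def2-TZVP//B3LYP-D3(BJ)/def2-SVP in the gas phase. And the standard state? Changing it gives a barrier of 29.2 kcal/mol in free energy (harmonic, 1 M) above the separated molecules at ωB97M-V/def2-TZVP//B3LYP-D3(BJ)/def2-SVP in the gas phase and a barrier of 29.3 kcal/mol in free energy (low modes after Grimme, 1 M) above the separated molecules at ωB97M-V/def2-TZVP//B3LYP-D3(BJ)/def2-SVP in the gas phase.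

Each of these counts begins at the separated molecules. Where else can a count begin? The two partners also form a complex, a minimum of its own at the reactant end of the path, and from there the calculation finds a barrier of 20.4 kcal/mol in electronic energy above the complex of the two partners at ωB97M-V/def2-TZVP//B3LYP-D3(BJ)/def2-SVP in the gas phase. In free energy the same start yields a barrier of 23.8 kcal/mol in free energy (low modes after Grimme, 1 M) above the complex of the two partners at ωB97M-V/def2-TZVP//B3LYP-D3(BJ)/def2-SVP in the gas phase. How far apart do the two zeros lie? Counted from the complex of the two partners the barrier in electronic energy at B3LYP-D3(BJ)/def2-SVP in the gas phase is 8.9 kcal/mol higher than counted from the separated molecules. One caution: in a basis of this size each partner borrows the other's basis functions once the two are close, which lowers the complex and the transition state by a few kcal/mol against the separated molecules (basis-set superposition).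

Where does the step lead? The path shows a -37.8 kcal/mol reaction energy in electronic energy between the minima at the two ends of the path at B3LYP-D3(BJ)/def2-SVP in the gas phase. The step has a -33.1 kcal/mol reaction energy in electronic energy between the minima at the two ends of the path at ωB97M-V/def2-TZVP//B3LYP-D3(BJ)/def2-SVP in the gas phase.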